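Before any energy is trusted, what do the drawn structures say? The reactant `N[C:8]1=[CH:7]C[CH:5]=[N:6]N1` is a six-membered ring. C8 carries an amino group and is also bonded to a ring nitrogen that bears a hydrogen. That nitrogen is bonded in turn to N6. C8 is drawn with a double bond to C7, and N6 with a double bond to C5. A methylene group links C7 and C5.

The product `N[C:8]12N[N:6]1[CH:5]1C[CH:7]12` keeps every atom and is drawn with new connections. The bond C5-C7 forms, and with the methylene carbon it closes a three-membered carbon ring. The bond C8-N6 forms as well, closing a three-membered ring of C8 and the two nitrogens. C8-C7 drops to a single bond, and C5-N6 drops to a single bond. At the saddle point the reacting atoms C5, C7, C8 and N6 form a ring of four atoms.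

The geometries of the saddle point and of the minima on both sides were optimised at B3LYP-D3(BJ)/def2-SVP; the other levels are single points on those geometries. What has to be known next? How high is the barrier at the level of the geometries? What do the other levels give for it? How does the product end of the path compare with the reactant end in energy? And by how much does the barrier move when the level changes?

A convention has to come before the numbers: unless something else is named, an energy here is an electronic energy at B3LYP-D3(BJ)/def2-SVP in the gas phase, and a barrier is counted from the minimum at the reactant end of the path.

For the height of the saddle point, on the geometries optimised at B3LYP-D3(BJ)/def2-SVP, the saddle point's and those of the minima on both sides, the barrier in electronic energy above the minimum at the reactant end of the path in the gas phase comes to 87.3 kcal/mol at B3LYP-D3(BJ)/def2-SVP, 80.6 kcal/mol at M06-2X/def2-TZVP and 79.8 kcal/mol at ωB97M-V/def2-TZVP.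

Now the two ends of the path. The calculation finds a reaction energy of 71.0 kcal/mol in electronic energy between the minima at the two ends of the path at B3LYP-D3(BJ)/def2-SVP in the gas phase. The next level yields a reaction energy of 61.2 kcal/mol in electronic energy between the minima at the two ends of the path at M06-2X/def2-TZVP//B3LYP-D3(BJ)/def2-SVP in the gas phase. The third level returns a reaction energy of 62.2 kcal/mol in electronic energy between the minima at the two ends of the path at ωB97M-V/def2-TZVP//B3LYP-D3(BJ)/def2-SVP in the gas phase.

What remains is the movement of the barrier against the level of the geometries. Taking the levels in the same order, in electronic energy in the gas phase, the change from B3LYP-D3(BJ)/def2-SVP to M06-2X/def2-TZVP//B3LYP-D3(BJ)/def2-SVP lowers the barrier, counted from the minimum at the reactant end of the path, by 6.7 kcal/mol. For the remaining level, in electronic energy in the gas phase, the change from B3LYP-D3(BJ)/def2-SVP to ωB97M-V/def2-TZVP//B3LYP-D3(BJ)/def2-SVP lowers the barrier, counted from the minimum at the reactant end of the path, by 7.4 kcal/mol.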